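`[H]/N=C1\C[C:7](=O)[O:4]1.[H][H]`

Let us start with the ring in which the bonds change: at the saddle point the reacting atoms C7, O4, Ha and Hb make a ring of four atoms. We draw the lactone `[H]/N=C1\C[C:7](=O)[O:4]1` on the left and dihydrogen `[H][H]` beside it. C7 is the carbonyl carbon, and O4 is the ring oxygen joined to it. On the product side we have `[H]/N=C(\C[CH:7]=O)[OH:4]`, an open chain. Reading across, C7-Hb forms and O4-Ha forms, while Ha-Hb breaks and C7-O4 breaks. So the dihydrogen molecule is split across the carbon-oxygen bond of the ester group, one hydrogen going to each end, and the drawn ring of the lactone opens in the same step. C7 ends as an aldehyde carbon and O4 as a hydroxyl oxygen on the imine carbon.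

The geometries, the saddle point and the minima on both sides of it, were all optimised at B3LYP-D3(BJ)/def2-SVP in the gas phase. The other levels we have are single points on those geometries.

What do we want to know? How high is the barrier for this step at the geometry's own level? What do the other two levels give for it? And what is the part of the dispersion term?

Before any energy goes on the board, our convention: unless something else is named, an energy here is an electronic energy at B3LYP-D3(BJ)/def2-SVP in the gas phase, and a barrier is counted from the separated molecules.

Now the barriers, one level after another: on the geometries optimised at B3LYP-D3(BJ)/def2-SVP, the saddle point's and those of the minima on both sides, the barrier in electronic energy above the separated molecules in the gas phase comes to 52.2 kcal/mol at B3LYP-D3(BJ)/def2-SVP, 55.2 kcal/mol at B3LYP/def2-SVP and 59.6 kcal/mol at M06-2X/def2-TZVP.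

The dispersion term has an entry of its own: at B3LYP-D3(BJ)/def2-SVP, in electronic energy, the D3(BJ) dispersion term lowers the barrier, counted from the separated molecules, by 3.0 kcal/mol.

That leaves the change of level against the geometry's own: going from B3LYP-D3(BJ)/def2-SVP to M06-2X/def2-TZVP//B3LYP-D3(BJ)/def2-SVP, in electronic energy in the gas phase, raises the barrier, counted from the separated molecules, by 7.3 kcal/mol.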